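Chloro member: `C=C[C:4]#[N+:5][O-:9].O=C1C=CC(=O)[CH:6]=[C:7]1Cl>>C=C[C:4]1=[N:5][O:9][C@H:6]2C(=O)C=CC(=O)[C@@:7]12Cl`. Methoxycarbonyl member: `C=C[C:4]#[N+:5][O-:9].COC(=O)[C:7]1=[CH:6]C(=O)C=CC1=O>>C=C[C:4]1=[N:5][O:9][C@@H:6]2C(=O)C=CC(=O)[C@:7]12C(=O)OC`.

Each of the two reactions drawn here, read from left to right, is a 1,3-dipolar cycloaddition of a nitrile oxide to an alkene.

Same in both, the chloro member and the methoxycarbonyl member: the nitrile oxide `C=C[C:4]#[N+:5][O-:9]`. C4 is triple-bonded to N5, N5 carries the positive formal charge and O9 the negative one, and a vinyl group sits on C4. That vinyl group stays as drawn from left to right. The other partner is a quinone in both: a six-membered ring with two ketone carbonyls opposite each other and two ring double bonds. One of those double bonds reacts, C7-C6. C6 carries a hydrogen.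

Note for later, the bond changes for both members: two bonds form, C4-C7 and O9-C6. C7-C6 drops to a single bond, C4-N5 is drawn as a double bond in the product, and no bond breaks as drawn.

The one change is the group on C7, an atom that gains a bond. The chloro member has a chlorine there, and the methoxycarbonyl member has a methyl ester group there. So the varied group stands directly on a reacting atom, and C7 is also bonded to a ring carbonyl carbon.

Products: `C=C[C:4]1=[N:5][O:9][C@H:6]2C(=O)C=CC(=O)[C@@:7]12Cl` for the chloro member and `C=C[C:4]1=[N:5][O:9][C@@H:6]2C(=O)C=CC(=O)[C@:7]12C(=O)OC` for the methoxycarbonyl member. Each has a new five-membered ring of C4, N5, O9, C6 and C7, sharing C6 and C7 with the six-membered ring. C7 now has four carbon or substituent neighbours: C4, C6, the ring carbonyl carbon and the varied group. The second ring double bond and both ketones remain.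

Which barrier is the lower is said only for gaps over 1.0 kcal/mol; for either member a barrier is the height above the separated molecules; one set of geometries, from the gas phase, serves both media; all barriers here are electronic energies from one level, B3LYP-D3(BJ)/def2-SVP.

In the gas phase the calculation gives 7.1 kcal/mol for the chloro member and 2.4 kcal/mol for the methoxycarbonyl member; between the two lies a gap of 4.7 kcal/mol, the methoxycarbonyl member being the lower.

In a conductor-like polarizable continuum model of acetonitrile one finds a barrier of 9.1 kcal/mol for the chloro member and of 4.5 kcal/mol for the methoxycarbonyl member; the methoxycarbonyl member's is the lower by 4.6 kcal/mol.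

With the change of medium the chloro member's barrier moves by +2.0 kcal/mol and the methoxycarbonyl member's by +2.1 kcal/mol: the gap (the methoxycarbonyl member's barrier less the chloro member's) goes from -4.7 kcal/mol to -4.6 kcal/mol and so moves by 0.1 kcal/mol.

For the 781 pairs counted in this class, which 884 reactions make up, the sizes of the moves have these medians: 1.6 kcal/mol for a barrier, 0.3 kcal/mol for a gap; for eight of ten gaps the move is 0.7 kcal/mol or less; 445 of the pairs have a gap that is called in the gas phase: in the conductor-like model of acetonitrile the order is kept in 388 of these, turned round in 1 and too close to call in 56; this pair is among those counted.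

With a further pair of the class in view, the estimate of the gap in the conductor-like model of acetonitrile is the gap in the gas phase, to within 0.7 kcal/mol in eight cases of ten; a barrier by itself moves by 1.6 kcal/mol in the median, at least twice as far as a gap (0.3 kcal/mol); what is counted is how the change of medium carries through a pair, not the error of the continuum model.

For this pair the gap's move is 0.1 kcal/mol: within the 0.7 kcal/mol of eight in ten; the methoxycarbonyl member has the lower barrier in the gas phase and in the conductor-like model of acetonitrile alike: the order holds.

How often such an estimate holds was counted on some computed cases of the class; for further cases it may hold less often.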